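The question is how the step `C[C:1]1=[CH:10][CH2:8][CH:3]=[C:2](Br)[CH2:11]1>>C[c:1]1[cH:10][cH:8][cH:3][c:2](Br)[cH:11]1.[H][H]` runs: which bonds change, how high the barrier stands and where the transition state lies.

The reacting atoms are the two ring methylene carbons, C8 and C11. C8 carries H8 and C11 carries H11. C11 stands between C1, which bears the methyl group, and C2, which bears the bromine. C8 stands between C10 and C3, two ring carbons with no substituent. Three bonds are drawn as changing: H8-H11 forms, H8-C8 breaks and C11-H11 breaks. As drawn, from left to right, this step is a loss of dihydrogen from a cyclohexa-1,4-diene to an arene.

The forecaster reasoned that the new pi bonds would arise just as the two hydrogens depart, and it concluded that the step would run in one stage. The forecaster thought that two carbon-hydrogen bonds, which it mistook for strong ones though they are doubly allylic and so weaker than ordinary ones, would have to stretch far before the new bond and the ring could compensate, and it guessed a value for the barrier from that. The forecaster reasoned that the bromine should draw electron density through the adjacent double bond and weaken C11-H11. It expected C11-H11 to change before H8-C8. The forecaster pictured both carbon-hydrogen bonds stretched and the hydrogen-hydrogen distance short at the saddle point, and it expected a central transition state.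

For the calculation that comes now, energies are given in electronic energy at B3LYP-D3(BJ)/def2-SVP in the gas phase, unless something else is named, and a barrier is counted from the minimum at the reactant end of the path. Throughout, bond orders are Wiberg bond orders in the IAO basis.

Where on the way does the transition state lie? The transition state lies at 35% of the stretch of the path in which the bonds change.

How high does the energy stand there? The calculation gives a barrier of 52.5 kcal/mol in electronic energy above the minimum at the reactant end of the path at ωB97M-V/def2-TZVP//B3LYP-D3(BJ)/def2-SVP in the gas phase. The path itself carries a barrier of 48.9 kcal/mol in electronic energy above the minimum at the reactant end of the path at B3LYP-D3(BJ)/def2-SVP in the gas phase. The blind forecast of 43.0 kcal/mol for the barrier in electronic energy above the minimum at the reactant end of the path at B3LYP-D3(BJ)/def2-SVP in the gas phase was 5.9 kcal/mol too low.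

Do C11-H11 and H8-C8 change one after the other? The blind forecast that C11-H11 would change before H8-C8 along the path does not hold: along the path H8-C8 and C11-H11 change together. Bond by bond, H8-C8 reaches half of its change at 35% of the stretch of the path in which the bonds change, and C11-H11 reaches half of its change at 35% of that stretch.

On the position of the saddle point, the blind forecast that the transition state would be central holds: the three forming and breaking bonds have made 48% of their change in bond order at the transition state, on average: by that measure (under 40% early, over 60% late) it is central; where it lies on the way, in per cent of the stretch, is another measure. The blind forecast that the path would run in one stage holds: along the path the bonds change in one stage.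

The atoms to watch on the way are H8, H11, C8 and C11: at 50% of the stretch of the path in which the bonds change the electronic energy at B3LYP-D3(BJ)/def2-SVP in the gas phase is 45.4 kcal/mol above the minimum at the reactant end of the path, with H8-H11 at 0.89 Å (bond order 0.66), H8-C8 at 1.67 Å (0.25), C11-H11 at 1.66 Å (0.25). Staying with H8-H11, at 95% of that stretch the energy is 24.5 kcal/mol, with H8-H11 at 0.77 Å (bond order 0.93), H8-C8 at 2.11 Å (0.05), C11-H11 at 2.09 Å (0.05). At 95% of that stretch the path is not yet at its end: the energy there lies 24.3 kcal/mol above the minimum at the product end of the path. The step has a 0.2 kcal/mol reaction energy in electronic energy between the minima at the two ends of the path at B3LYP-D3(BJ)/def2-SVP in the gas phase.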